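Start with the drawing: `CS(=O)(=O)[C:3]([CH:2]=[CH2:9])=[CH2:8].COC(=O)C[CH:6]=[O:5]>>COC(=O)C[C@@H:6]1[CH2:8][C:3](S(C)(=O)=O)=[CH:2][CH2:9][O:5]1`. C3 carries the methylsulfonyl group and the methylene end C8. C2, its neighbour, carries the other methylene end, C9. On the second molecule, C6 is the aldehyde carbon, with O5 on it and a short chain to the methyl ester.

The step drawn here, read from left to right, is a hetero-Diels-Alder reaction of a diene with a heterodienophile.

C8-C6 and C9-O5 are the two new bonds, and a six-membered ring closes through O5. C3-C2 rises to a double bond, while C8-C3, C2-C9 and C6-O5 each drop to a single bond. The sulfonyl group stays on C3.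

The forecaster reasoned that the sulfonyl group made the diene electron-poor, that the carbonyl partner was electron-poor too, and that this mismatch should raise the barrier. The forecaster argued that two pi bonds would be traded for two new single bonds, and it reasoned that losing the strong carbonyl pi bond and the same mismatch should temper the gain.

To put numbers on this, energies are given in electronic energy at ωB97M-V/def2-TZVP//B3LYP-D3(BJ)/def2-SVP in the gas phase and a barrier is counted from the separated molecules, unless something else is named. The path computed for this step runs through the exo saddle point, though the endo one is lower in energy. The calculation places the saddle point at a barrier of 22.9 kcal/mol above the separated molecules, in electronic energy at ωB97M-V/def2-TZVP//B3LYP-D3(BJ)/def2-SVP in the gas phase. On that height, the blind forecast of 27.0 kcal/mol for the barrier in electronic energy above the separated molecules at ωB97M-V/def2-TZVP//B3LYP-D3(BJ)/def2-SVP in the gas phase proved 4.1 kcal/mol too high.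

That is the bare electronic figure, and a chemist planning a reaction wants to see the other kinds of energy beside it. Zero-point energy comes in next, and the climb stands at a barrier of 25.1 kcal/mol above the separated molecules, in electronic energy with zero-point energy at ωB97M-V/def2-TZVP//B3LYP-D3(BJ)/def2-SVP in the gas phase. The next kind brings a barrier of 24.1 kcal/mol above the separated molecules, in enthalpy at ωB97M-V/def2-TZVP//B3LYP-D3(BJ)/def2-SVP in the gas phase.

The free energy of activation is the gap in free energy between the saddle point and the starting point of the count.

For this step it comes out as a barrier of 38.9 kcal/mol above the separated molecules, in free energy (harmonic, 1 atm) at ωB97M-V/def2-TZVP//B3LYP-D3(BJ)/def2-SVP in the gas phase. A change in how the low modes are handled leads to a barrier of 39.7 kcal/mol above the separated molecules, in free energy (low modes after Grimme, 1 atm) at ωB97M-V/def2-TZVP//B3LYP-D3(BJ)/def2-SVP in the gas phase. Moving the standard state gives a barrier of 37.0 kcal/mol above the separated molecules, in free energy (harmonic, 1 M) at ωB97M-V/def2-TZVP//B3LYP-D3(BJ)/def2-SVP in the gas phase. The same move with the low modes treated after Grimme gives a barrier of 37.8 kcal/mol above the separated molecules, in free energy (low modes after Grimme, 1 M) at ωB97M-V/def2-TZVP//B3LYP-D3(BJ)/def2-SVP in the gas phase.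

So far every count began at the separated molecules. The two partners also form a complex at the reactant end of the path, and that minimum is a starting point of its own. Counted from there, the saddle point stands at a barrier of 29.9 kcal/mol above the complex of the two partners, in electronic energy at ωB97M-V/def2-TZVP//B3LYP-D3(BJ)/def2-SVP in the gas phase. Free energy from the same start comes to a barrier of 33.7 kcal/mol above the complex of the two partners, in free energy (harmonic, 1 M) at ωB97M-V/def2-TZVP//B3LYP-D3(BJ)/def2-SVP in the gas phase.

Now for where the step leads. The path ends with a reaction energy that comes to -20.3 kcal/mol between the minima at the two ends of the path, in electronic energy at ωB97M-V/def2-TZVP//B3LYP-D3(BJ)/def2-SVP in the gas phase. The geometry calculation has a reaction energy that comes to -17.1 kcal/mol between the minima at the two ends of the path, in electronic energy at B3LYP-D3(BJ)/def2-SVP in the gas phase. The step also has a reaction energy that comes to -33.0 kcal/mol between the separate, relaxed molecules of the two sides, in electronic energy at ωB97M-V/def2-TZVP//B3LYP-D3(BJ)/def2-SVP in the gas phase. The blind forecast of -19.0 kcal/mol for the reaction energy in electronic energy between the separate, relaxed molecules of the two sides at ωB97M-V/def2-TZVP//B3LYP-D3(BJ)/def2-SVP in the gas phase proved 14.0 kcal/mol too high.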